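I start with the drawing. `O=[S:6]1(=O)[CH2:2][CH:7]=[C:5](C(F)(F)F)[CH2:1]1` is a five-membered ring: S6, C2, C7, C5, C1 and back to S6. S6 carries two doubly bonded oxygens. C2 and C1 are methylene carbons, one on each side of S6. C7 and C5 are joined by the ring's double bond. C5 carries the trifluoromethyl group, and C7 carries a hydrogen. C2 has C7 as its ring neighbour, and C1 has C5. So the two methylene carbons differ as drawn: only the neighbour of C1 bears the trifluoromethyl group.

Now the products. One is `O=[S:6]=O`, which is S6 with its two oxygens and no carbon. The other is the diene `[CH2:2]=[CH:7][C:5](=[CH2:1])C(F)(F)F`, a chain running C1, C5, C7, C2. I write out the whole change: `O=[S:6]1(=O)[CH2:2][CH:7]=[C:5](C(F)(F)F)[CH2:1]1>>O=[S:6]=O.FC(F)(F)[C:5]([CH:7]=[CH2:2])=[CH2:1]`. Two bonds break, C2-S6 and C1-S6. The ring is lost. C2-C7 rises to a double bond. C5-C1 rises to a double bond. C7-C5 drops to a single bond. Every carbon-carbon link of the diene is already present in the ring.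

So what is open? Where on the path does the transition state lie? How high is it? Do C2-S6 and C1-S6 change together or one after the other? Is there a stop between the two ends?

I fix the conventions now. Barriers are counted from the minimum at the reactant end of the path; unless something else is named they are given in electronic energy, in the gas phase, at B3LYP-D3(BJ)/def2-SVP. Also, bond orders are Wiberg bond orders in the IAO basis.

I look at S6 and its two carbons on the way to the top. In the calculation, at 26% of the stretch of the path in which the bonds change the electronic energy at B3LYP-D3(BJ)/def2-SVP in the gas phase is 15.2 kcal/mol above the minimum at the reactant end of the path, with C2-S6 at 2.15 Å (bond order 0.52), C1-S6 at 2.06 Å (0.57).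

Now the top of the climb. The transition state lies at 45% of the stretch of the path in which the bonds change, and judged by how far the bond changes have come, the transition state is central. The climb to this saddle point comes out as a 20.6 kcal/mol barrier in electronic energy above the minimum at the reactant end of the path at B3LYP-D3(BJ)/def2-SVP in the gas phase. Right beside it I put a 34.6 kcal/mol barrier in electronic energy above the minimum at the reactant end of the path at ωB97M-V/def2-TZVP//B3LYP-D3(BJ)/def2-SVP in the gas phase.

I go back to the two carbon-sulfur bonds and ask where each one stands in its change. C2-S6 is half changed at 39% of the stretch of the path in which the bonds change, and C1-S6 is half changed at 44% of that stretch.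

Is there a stop anywhere along the way? The path has a single stage.

I finish with S6 and its two carbons at the product end of the stretch. The calculation has it that at 98% of the stretch of the path in which the bonds change the electronic energy at B3LYP-D3(BJ)/def2-SVP in the gas phase is 9.0 kcal/mol above the minimum at the reactant end of the path, with C2-S6 at 2.98 Å (bond order 0.04), C1-S6 at 2.90 Å (0.05).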